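The bonds to make and break in `CC(=O)c1ccc[c:4]([N:6]=[N+:8]=[N-:1])[n:3]1>>CC(=O)c1ccc[c:4]2[n:6][n:8][n:1][n:3]12` are one new bond, N3-N1, with none lost outright; C4-N6, N6-N8 and N8-N1 stay in place and change their order. The step drawn here, read from left to right, is an azide-tetrazole ring closure.

The starting material is a pyridine ring with two substituents, one on either side of the ring nitrogen N3. On one side, the ring carbon carries an acetyl group, a methyl ketone. On the other side, C4 carries the azide group, a chain of three nitrogens. N6 is the nitrogen bonded to C4, N8 is the central one with a formal plus charge, and N1 is the outer one with a formal minus charge. The three ring carbons between the two substituted positions each carry a hydrogen.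

In the reactant, N3 is bonded to two ring carbons only, C4 and the acetyl-bearing carbon, and it has no formal charge. N1 is bonded to N8 alone. As drawn, C4-N6 is a single bond and N8-N1 is a double bond.

In the product, the new N3-N1 bond closes a five-membered ring of C4, N6, N8, N1 and N3, a tetrazole ring of four nitrogens and one carbon. It shares C4 and N3 with the six-membered ring. N3 now bears three ring bonds, and the formal charges of the azide are gone as drawn. C4-N6 gains double-bond character, and N8-N1 is now a bond of the new ring. The acetyl group and the ring hydrogens are unchanged.

On geometries from B3LYP-D3(BJ)/def2-SVP throughout: electronic energies in the gas phase, with barriers from the reactant at its lowest located minimum. -1.1 kcal/mol: by so much this step's barrier moves from B3LYP/def2-SVP, 22.4 kcal/mol, to B3LYP-D3(BJ)/def2-SVP, 21.3 kcal/mol. The 355 steps of its class computed alike show -0.6 kcal/mol in the median for that change, eight of ten between -1.0 kcal/mol and -0.5 kcal/mol: this step lies under the lower end of that span. In eight of ten or more of these steps the class's median, added to the barrier at B3LYP/def2-SVP, gave the barrier at B3LYP-D3(BJ)/def2-SVP to within 0.4 kcal/mol: on a next step of the class computed alike allow for that much. For this step the sum is 21.8 kcal/mol and the barrier at B3LYP-D3(BJ)/def2-SVP 21.3 kcal/mol: 0.5 kcal/mol apart, outside the allowance.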